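In the step `C[C:1]1=[CH:10][CH2:8][C:4](Cc2ccccc2)=[CH:6][CH2:11]1>>C[c:1]1[cH:10][cH:8][c:4](Cc2ccccc2)[cH:6][cH:11]1.[H][H]`, a methyl group sits on C1 and a benzyl group on C4. The ring has six atoms. C1 is bonded to C11, and C4 is bonded to C8. C8 carries H8, and C11 carries H11.

Which bonds must change? H8-H11 forms; H8-C8 and C11-H11 break. The step drawn here, read from left to right, is a loss of dihydrogen from a cyclohexa-1,4-diene to an arene.

How high should the climb be? The forecaster reasoned that H8 and H11 would leave in one concerted move, with no radical intermediate. It reasoned that H8-C8 and C11-H11 would stretch while H8-H11 was only partly formed, and that the gain of the arene ring would come too late to pay for this. The forecaster judged that the methyl and benzyl groups would matter little, as mild donors to diene and ring alike.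

Where should the step end? The forecaster argued that the arene ring and the new H8-H11 bond would have to outweigh the loss of H8-C8 and C11-H11. It reasoned that the alkyl groups would tip the balance toward the arene side, and that the electronic energy would come out downhill.

What does the saddle point cost? The level is ωB97M-V/def2-TZVP//B3LYP-D3(BJ)/def2-SVP in the gas phase and the energies are given in electronic energy, unless something else is named; a barrier is counted from the reactant at its lowest located minimum. The calculation finds a 51.0 kcal/mol barrier in electronic energy above the reactant at its lowest located minimum at ωB97M-V/def2-TZVP//B3LYP-D3(BJ)/def2-SVP in the gas phase. The blind forecast of 47.0 kcal/mol for the barrier in electronic energy above the reactant at its lowest located minimum at ωB97M-V/def2-TZVP//B3LYP-D3(BJ)/def2-SVP in the gas phase was 4.0 kcal/mol too low.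

What happens to that figure as the kind of energy changes? The vibrations enter next, with a 46.4 kcal/mol barrier in electronic energy with zero-point energy above the reactant at its lowest located minimum at ωB97M-V/def2-TZVP//B3LYP-D3(BJ)/def2-SVP in the gas phase. Thermal terms then give a 46.0 kcal/mol barrier in enthalpy above the reactant at its lowest located minimum at ωB97M-V/def2-TZVP//B3LYP-D3(BJ)/def2-SVP in the gas phase. Free energy brings a 46.8 kcal/mol barrier in free energy (harmonic, 1 atm) above the reactant at its lowest located minimum at ωB97M-V/def2-TZVP//B3LYP-D3(BJ)/def2-SVP in the gas phase.

The treatment of low modes after Grimme gives each vibration an entropy between that of a harmonic oscillator and that of a free rotor, closer to the rotor the softer the vibration, while zero-point energy and enthalpy stay harmonic. That treatment yields a 46.7 kcal/mol barrier in free energy (low modes after Grimme, 1 atm) above the reactant at its lowest located minimum at ωB97M-V/def2-TZVP//B3LYP-D3(BJ)/def2-SVP in the gas phase.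

The standard state is the remaining choice. The harmonic treatment here shows a 46.8 kcal/mol barrier in free energy (harmonic, 1 M) above the reactant at its lowest located minimum at ωB97M-V/def2-TZVP//B3LYP-D3(BJ)/def2-SVP in the gas phase. The treatment after Grimme shows a 46.7 kcal/mol barrier in free energy (low modes after Grimme, 1 M) above the reactant at its lowest located minimum at ωB97M-V/def2-TZVP//B3LYP-D3(BJ)/def2-SVP in the gas phase.

Where does the step lead? The path has a -0.3 kcal/mol reaction energy in electronic energy between the minima at the two ends of the path at B3LYP-D3(BJ)/def2-SVP in the gas phase. The refined energies give a 2.3 kcal/mol reaction energy in electronic energy between the minima at the two ends of the path at ωB97M-V/def2-TZVP//B3LYP-D3(BJ)/def2-SVP in the gas phase. The calculation also holds a 3.8 kcal/mol reaction energy in electronic energy between the separate, relaxed molecules of the two sides at ωB97M-V/def2-TZVP//B3LYP-D3(BJ)/def2-SVP in the gas phase. The blind forecast of -2.0 kcal/mol for the reaction energy in electronic energy between the separate, relaxed molecules of the two sides at ωB97M-V/def2-TZVP//B3LYP-D3(BJ)/def2-SVP in the gas phase was 5.8 kcal/mol too low.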